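Let us start with what stands on the board. The first molecule is `[CH2:9]=[C:5]=[CH2:4]`: a central carbon, C5, held by double bonds to two methylene ends, C4 and C9, and carrying nothing else. The second is `C/C=[N:2]\C`: a carbon-nitrogen double bond in which the nitrogen, N2, bears a methyl group and the carbon next to it bears another methyl group and a hydrogen. In the product `[CH2:9]=[C:5]([CH2-:4])/[N+:2](C)=C/C` we see one new link. The bond N2-C5 forms, N2 is drawn with a positive formal charge and keeps its double bond to carbon, and C4 is drawn as a methylene end with a negative formal charge. C4-C5 drops to a single bond in the drawing, while C9 stays drawn as a double-bonded methylene end. No ring closes, and no atom leaves.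

So we have two neutral molecules on one side and a single species with separated formal charges on the other. How high is the saddle point between them? Before any number goes on the board we fix the convention: barriers are counted from the separated molecules; unless something else is named they are given in electronic energy, in the gas phase, at B3LYP-D3(BJ)/def2-SVP.

With the geometry's own level, the calculation gives a barrier in electronic energy above the separated molecules at B3LYP-D3(BJ)/def2-SVP in the gas phase that comes to 18.3 kcal/mol.

How does that number move when we take another level on the same set of structures? We go through the remaining names one after another. For the next one the calculation gives a barrier in electronic energy above the separated molecules at M06-2X/def2-TZVP//B3LYP-D3(BJ)/def2-SVP in the gas phase that comes to 22.5 kcal/mol. Set against our starting value, in electronic energy in the gas phase, the change from B3LYP-D3(BJ)/def2-SVP to M06-2X/def2-TZVP//B3LYP-D3(BJ)/def2-SVP raises the barrier, counted from the separated molecules, by 4.2 kcal/mol.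

And the third level? Here the calculation gives a barrier in electronic energy above the separated molecules at ωB97M-V/def2-TZVP//B3LYP-D3(BJ)/def2-SVP in the gas phase that comes to 22.8 kcal/mol. Again set against the starting value, in electronic energy in the gas phase, the change from B3LYP-D3(BJ)/def2-SVP to ωB97M-V/def2-TZVP//B3LYP-D3(BJ)/def2-SVP raises the barrier, counted from the separated molecules, by 4.6 kcal/mol.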